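At the reactant end of the path stand two molecules. One is `C=CC[N:6]=[N+:9]=[N-:8]`: a row of three nitrogens, with N6 on the methylene carbon of an allyl group, N9 in the middle bearing the formal positive charge, and N8 at the open end bearing the formal negative charge. The other is `CC(=O)c1ccc([C:5]#[CH:1])cc1`: a triple bond C5-C1 with a hydrogen on C1, while C5 is joined to a benzene ring that carries an acetyl group in the para position.

The two ends of the nitrogen row differ, and so do the two carbons of the triple bond. The reaction as drawn settles the pairing: `C=CC[N:6]=[N+:9]=[N-:8].CC(=O)c1ccc([C:5]#[CH:1])cc1>>C=CC[n:6]1[n:9][n:8][cH:1][c:5]1-c1ccc(C(C)=O)cc1`.

As drawn, from left to right, this step is a 1,3-dipolar cycloaddition of an azide to an alkyne.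

Two bonds form, N6-C5 and N8-C1, and no drawn bond breaks. The product carries a ring of five atoms. In it the allyl group stands on N6, the aryl ring on C5 and the hydrogen on C1, and N9 lies between N6 and N8. The allyl double bond and the acetyl group are drawn alike on both sides.

Two conventions go with the numbers. What follows is electronic energy at B3LYP-D3(BJ)/def2-SVP in the gas phase, with each barrier counted from the complex of the two partners, wherever nothing else is named. By bond order is meant the Wiberg bond order in the IAO basis. The pairs to watch are N6 with C5 and N8 with C1, and for them once 4% of the stretch of the path in which the bonds change lies behind, the electronic energy at B3LYP-D3(BJ)/def2-SVP in the gas phase has come to 13.0 kcal/mol above the complex of the two partners; N6-C5 measures 2.47 Å (bond order 0.07), N8-C1 measures 2.44 Å (0.09).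

How high is the barrier on the way from one end of the path to the other? The calculation finds a barrier of 19.1 kcal/mol above the complex of the two partners, in electronic energy at B3LYP-D3(BJ)/def2-SVP in the gas phase. Beside it stands a barrier of 22.9 kcal/mol above the complex of the two partners, in electronic energy at ωB97M-V/def2-TZVP//B3LYP-D3(BJ)/def2-SVP in the gas phase.

Where on the way does the transition state lie? The transition state comes at 29% of the stretch of the path in which the bonds change. At the transition state N6, N9, N8, C1 and C5 form a ring of five atoms.

How far have the bond changes come at that point? Judged by how far the bond changes have come at the transition state, 22% on average (under 40% early, over 60% late), the transition state is early; the per cent of the stretch says where it lies on the way, which is another measure. The path runs in one stage.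

The ring as drawn also holds N6-N9, N9-N8 and C5-C1. What do N6-C5 and N8-C1 show further along the stretch? Once 76% of the stretch of the path in which the bonds change lies behind, the electronic energy at B3LYP-D3(BJ)/def2-SVP in the gas phase has come to 23.2 kcal/mol below the complex of the two partners; N6-C5 measures 1.74 Å (bond order 0.86), N8-C1 measures 1.57 Å (1.05).

From the point at 76% of that stretch the energy has 43.8 kcal/mol yet to fall to the minimum at the product end of the path. Next comes a reaction energy that comes to -67.0 kcal/mol between the minima at the two ends of the path, in electronic energy at B3LYP-D3(BJ)/def2-SVP in the gas phase.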